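Notes on one hydrogen shift. The forecaster saw the structures, the bonds that change, the level, the medium and the question put to it. What it lacked was every number of the calculation.

The step as drawn: `C1CCN([CH2:8]/[CH:6]=[CH:7]\[CH:4]=[CH:11]/[CH:3]=[CH2:1])C1>>C1CCN(/[CH:8]=[CH:6]/[CH:7]=[CH:4]\[CH:11]=[CH:3]/[CH3:1])C1`.

The step drawn here, read from left to right, is a [1,7]-sigmatropic hydrogen shift.

Reading the left side: C8 carries the nitrogen and H8, and from C8 a chain of seven carbons runs through C6, C7, C4, C11 and C3 to the methylene end C1. Drawn double on this side are C6-C7, C4-C11 and C3-C1. The nitrogen belongs to a pyrrolidine ring of five atoms, and that ring stays untouched on both sides. On the right, the former H8 sits on C1, which has become a methyl end, and the nitrogen stays on C8, now a doubly bonded carbon. So H8-C8 breaks and H8-C1 forms. Along the chain, C6-C7, C4-C11 and C3-C1 each drop to a single bond, while C8-C6, C7-C4 and C11-C3 each rise to a double bond.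

The forecaster pictured the chain coiling into a helix that would bring C1 and C8 close with H8 bridging them. The forecaster reasoned that the nitrogen lone pair on C8 would ease the loss of H8, and it reasoned that the barrier would sit below that of a triene lacking the nitrogen. To the forecaster the coil would help as well, but the cyclic array around the bridging hydrogen should still cost energy. The forecaster concluded that its barrier figure should balance that help against that cost. The forecaster expected a downhill step because the product would gain enamine conjugation. The forecaster inferred that a downhill, nitrogen-assisted shift should have an early transition state. H8-C8 should be stretched and still the shorter of the two, with H8-C1 the longer one.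

Now to the calculation, energies first.

Unless something else is named, an energy here is an electronic energy at ωB97M-V/def2-TZVP on geometries from B3LYP-D3(BJ)/def2-SVP in the gas phase, and a barrier is counted from the reactant at its lowest located minimum.

For the two sides of the step, the calculation has a reaction energy in electronic energy between the separate, relaxed molecules of the two sides at ωB97M-V/def2-TZVP//B3LYP-D3(BJ)/def2-SVP in the gas phase that comes to -10.7 kcal/mol.

The climb to the saddle point comes out as a 24.3 kcal/mol barrier in electronic energy above the reactant at its lowest located minimum at ωB97M-V/def2-TZVP//B3LYP-D3(BJ)/def2-SVP in the gas phase.

The blind forecast of 22.0 kcal/mol for the barrier in electronic energy above the reactant at its lowest located minimum at ωB97M-V/def2-TZVP//B3LYP-D3(BJ)/def2-SVP in the gas phase came out 2.3 kcal/mol too low.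

Next, the geometry around the moving hydrogen. The saddle point is a true one, with a single imaginary frequency of 1023i cm-1. On the side H8 leaves, the path opens with an H8-C8 distance of 1.12 Å at the reactant end of the path, and the optimised saddle point has an H8-C8 distance of 1.30 Å at the transition state.

The forecast of 1.38 Å for H8-C8 came out 0.08 Å too long, which counts as a hit.

On the side H8 reaches, the path ends with an H8-C1 distance of 1.11 Å at the product end of the path, and the saddle point has an H8-C1 distance of 1.48 Å at the transition state.

The forecast of 1.48 Å for H8-C1 came out exactly right, which counts as a hit.

H8-C1 at the transition state, 1.48 Å, is longer than H8-C8, 1.30 Å. The motion itself divides between the two bonds: of the stretching of the two forming and breaking bonds in the imaginary mode, H8-C1 makes up 54%, and of the stretching of the two forming and breaking bonds in the imaginary mode, H8-C8 makes up 46%.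

Then the electrons, bond by bond.

Bond orders are Wiberg bond orders in the IAO basis and charges are IAO charges, at B3LYP-D3(BJ)/def2-SVP.

Around the hydrogen, the saddle point has a bond order of 0.54 for H8-C8 at the transition state and a bond order of 0.36 for H8-C1. The chain bonds drawn double on the right stand at a bond order of 1.21 for C8-C6, a bond order of 1.34 for C7-C4 and a bond order of 1.38 for C11-C3. Those drawn double on the left stand at a bond order of 1.55 for C6-C7, a bond order of 1.48 for C4-C11 and a bond order of 1.45 for C3-C1.

For the moving atom, the path opens with 0.10 e on H8 at the reactant end of the path, and the saddle point has 0.13 e on H8 at the transition state. Its destination carbon starts with -0.28 e on C1 at the reactant end of the path and comes to -0.32 e on C1 at the transition state.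

How far have the two bonds to H8 come at the saddle point? H8-C8 stands at 40% of its change in bond order, and H8-C1 stands at 37% of its change in bond order. H8-C8 and H8-C1 are about equally far along at the transition state, and along the path the bonds change in one stage. The two forming and breaking bonds have made 39% of their change in bond order on average at the transition state.

The blind forecast that the transition state would be early holds: the saddle point is early.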